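The forecaster could see the structures, the bonds that change, the level and the medium; it could see no energy, no length and no bond order from the calculation. The step as drawn is `CC[S:9][O:6][CH2:4][C:3]#[C:7]CC#N>>CC[S@@:9](=[O:6])[C:7](CC#N)=[C:3]=[CH2:4]`.

What do the structures say? S9 carries the ethyl group and is bonded to O6, O6 is bonded to the methylene carbon C4, and C4 is bonded to the alkyne carbon C3. C3 is triply bonded to C7, which bears the cyanomethyl group. In the product, S9 is bonded to C7 and double-bonded to O6, while C7, C3 and C4 form an allene. So C7-S9 forms and C4-O6 breaks. C7-C3 drops to a double bond, while C3-C4 and O6-S9 each rise to a double bond. The reacting atoms form a ring of five atoms.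

The step drawn here, read from left to right, is a [2,3]-sigmatropic rearrangement of a propargylic sulfenate to an allenyl sulfoxide.

What kind of transition state should this step have? The forecaster reasoned that a strong sulfur-oxygen double bond replaces a weak sulfur-oxygen single bond. It concluded that the step would release a good deal of energy and that the transition state would be early. The forecaster pictured C4-O6 as stretched and C7-S9 as still well beyond a normal single bond.

How high should the barrier be? The forecaster judged the ethyl group and the cyanomethyl group to have a small influence. The forecaster reasoned that neither group is conjugated into the reacting framework. The barrier should then stay close to that of the parent sulfenate.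

What does the calculation locate between the two structures? It has a saddle point with a single imaginary frequency of 364i cm-1, and the path runs in one stage. C4-O6 makes up 93% of the stretching of the two forming and breaking bonds in the imaginary mode, and C7-S9 makes up 7% of the stretching of the two forming and breaking bonds in the imaginary mode.

How long are the two bonds there? For the carbon-oxygen bond the optimised structures have a C4-O6 distance of 1.42 Å at the reactant end of the path and a C4-O6 distance of 1.79 Å at the transition state. The forecast of 1.95 Å for C4-O6 was 0.16 Å too long. For the carbon-sulfur bond they have a C7-S9 distance of 1.85 Å at the product end of the path and a C7-S9 distance of 2.11 Å at the transition state. The forecast of 2.40 Å for C7-S9 was 0.29 Å too long.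

The next question concerns the electrons in these bonds, and here the bond orders are of Wiberg's kind, in the IAO basis and the charges are IAO charges, at B3LYP-D3(BJ)/def2-SVP. How far has each bond come? C7-S9 has covered 70% of the way to its product bond order at the transition state, and C4-O6 has covered 44% of the way to its product bond order. The two forming and breaking bonds have made 57% of their change in bond order on average, and the computed structure has a synchronicity of 0.77 at the transition state. At the transition state, C4-O6 is less advanced than C7-S9. The blind forecast that the transition state would be early does not hold: the saddle point is central.

What happens at the two ends of the sulfur-oxygen link? S9 has 0.30 e on S9 at the reactant end of the path and 0.74 e on S9 at the transition state. O6 has -0.50 e on O6 at the reactant end of the path and -0.64 e on O6 at the transition state.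

That leaves the energies. Here, unless something else is named, an energy here is an electronic energy at ωB97M-V/def2-TZVP on geometries from B3LYP-D3(BJ)/def2-SVP in the gas phase and a barrier is counted from the reactant at its lowest located minimum. The step as a whole comes out with a reaction energy of -6.0 kcal/mol in electronic energy between the reactant and the product, each at its lowest located minimum at ωB97M-V/def2-TZVP//B3LYP-D3(BJ)/def2-SVP in the gas phase.

And the barrier? Level after level on the same structures (the saddle point and the minima on both sides, from B3LYP-D3(BJ)/def2-SVP), the barrier in electronic energy above the reactant at its lowest located minimum in the gas phase reads 18.5 kcal/mol at B3LYP-D3(BJ)/def2-SVP, 16.3 kcal/mol at B3LYP-D3(BJ)/6-31G(d), 12.8 kcal/mol at B3LYP-D3(BJ)/def2-TZVP, 23.0 kcal/mol at ωB97X-D/def2-SVP and 16.9 kcal/mol at ωB97M-V/def2-TZVP. The blind forecast of 16.0 kcal/mol for the barrier in electronic energy above the reactant at its lowest located minimum at ωB97M-V/def2-TZVP//B3LYP-D3(BJ)/def2-SVP in the gas phase was 0.9 kcal/mol too low, which counts as a hit.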